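Let us start with what is on the board, `C[S@@:5](=[O:10])[C:3]1(C)CC[CH2:9]1`. The sulfur carries a methyl group and an oxygen, and its third neighbour is a carbon of a four-membered ring. That ring carbon, labelled C3, bears a methyl group of its own, and its two ring neighbours are methylene groups. So hydrogens sit on two kinds of carbon next to C3: the methyl carbon and the ring methylene carbons. The oxygen on sulfur can take a hydrogen from either kind, and that is our fork.

We draw the first branch, the methylene hydrogen path: `C[S@@:5](=[O:10])[C:3]1(C)CC[CH2:9]1>>C[S:5][OH:10].C[C:3]1=[CH:9]CC1`. Here the hydrogen is H9 on the ring carbon C9. H9-O10 forms, H9-C9 breaks and C3-S5 breaks, while C9-C3 rises to a double bond inside the ring and S5-O10 drops to a single bond. We end with `CSO` and `CC1=CCC1`.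

The second branch is the methyl hydrogen path: `C[S@:5](=[O:10])[C:3]1([CH3:6])CCC1>>C[S:5][OH:10].C1C[C:3](=[CH2:6])C1`. The sulfoxide drawn here is the mirror image of the one on the first branch, but either enantiomer can take either path. Now the hydrogen is H6 on the methyl carbon C6. H6-O10 forms, H6-C6 breaks and C3-S5 breaks, while C6-C3 rises to a double bond outside the ring and S5-O10 drops to a single bond. That gives `CSO` again, beside `C=C1CCC1`. On each branch two bonds break and one forms, and the branches differ in which carbon gives up its hydrogen.

What did the forecaster make of this fork? The forecaster reasoned that a double bond inside the four-membered ring would carry a cost. It thought that only part of that cost would be felt at the transition state. The forecaster argued that the methylene hydrogen path would gain from its more substituted double bond. The ring hydrogens should already lie close to eclipsed with the sulfur, while the methyl group would have to rotate into place. The forecaster judged that these two advantages would outweigh the cost. The forecaster expected that the methylene hydrogen path would have the lower barrier.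

Energies enter now, and unless the sentence names something else, read every energy as electronic energy at ωB97M-V/def2-TZVP on geometries from B3LYP-D3(BJ)/def2-SVP in the gas phase and every barrier as measured from the reactant at its lowest located minimum. The blind forecast that the methylene hydrogen path would have the lower barrier does not hold: the barrier in electronic energy above the reactant at its lowest located minimum at ωB97M-V/def2-TZVP//B3LYP-D3(BJ)/def2-SVP in the gas phase on the methylene hydrogen path, 39.7 kcal/mol, and that on the methyl hydrogen path, 38.8 kcal/mol, are about the same.

Now we follow each path to its saddle point. For the progress of each bond, bond orders are Wiberg bond orders in the IAO basis, at B3LYP-D3(BJ)/def2-SVP. We begin with the methylene hydrogen path, where H9 is in transit between C9 and O10. H9-O10 stands at 49% of its change in bond order at the transition state of the methylene hydrogen path, and H9-C9 stands at 51% of its change in bond order. On the methyl hydrogen path, H6 is in transit between C6 and O10. H6-O10 stands at 48% of its change in bond order at the transition state of the methyl hydrogen path, and H6-C6 stands at 49% of its change in bond order.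

Side by side on the board, the barrier in electronic energy above the reactant at its lowest located minimum at ωB97M-V/def2-TZVP//B3LYP-D3(BJ)/def2-SVP in the gas phase of the methyl hydrogen path and that of the methylene hydrogen path lie 0.9 kcal/mol apart, which counts as about the same. The methyl hydrogen path and the methylene hydrogen path lie too close to name a winner.

What can we say of the two saddle points themselves? We look at the travelling hydrogen in each. H9-C9 and H9-O10 are about equally far along at the transition state of the methylene hydrogen path. On the other branch, at the transition state of the methyl hydrogen path, H6-C6 and H6-O10 are about equally far along. Along the reaction coordinate, the transition state is central in both paths. That leaves the whole set of changing bonds, with C3-S5 among them. The two paths are about the same in the mean share of their change in bond order that the three forming and breaking bonds have made, the share of its change in bond order that C3-S5 has made and the synchronicity, all at the transition state.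

Now we turn to the product side of each path. The reaction energy in electronic energy between the separate, relaxed molecules of the two sides at ωB97M-V/def2-TZVP//B3LYP-D3(BJ)/def2-SVP in the gas phase on the methylene hydrogen path, 23.1 kcal/mol, and that on the methyl hydrogen path, 23.3 kcal/mol, are about the same. One further pair of barriers goes on the board. The barrier in electronic energy above the reactant at its lowest located minimum at B3LYP-D3(BJ)/def2-SVP in the gas phase on the methylene hydrogen path, 26.8 kcal/mol, and that on the methyl hydrogen path, 26.7 kcal/mol, are about the same.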